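`C/[CH:4]=[CH:5]/[CH:1]=[CH:8]/Cl.N#C[CH:6]=[CH2:7]`

Two new bonds have to be made here, C4-C6 and C8-C7, and no bond breaks outright. The diene `C/[CH:4]=[CH:5]/[CH:1]=[CH:8]/Cl` carries a methyl group on C4 and a chlorine on C8. The alkene `N#C[CH:6]=[CH2:7]` carries the cyano group on C6, and C7 is its plain methylene end. C4-C6 forms at the methyl-bearing end of the diene and C8-C7 forms at the chlorine-bearing end. Within the diene, C4-C5 drops to a single bond, C1-C8 drops to a single bond, and C5-C1 rises to a double bond. In the alkene, C6-C7 drops to a single bond.

The product `C[C@H:4]1[CH:5]=[CH:1][C@@H:8](Cl)[CH2:7][C@H:6]1C#N` is a cyclohexene with three stereocentres, at C4, C6 and C8. At the saddle point the reacting atoms form a ring of six atoms, and the approach is endo. The geometries of the saddle point and of the minima on both sides were optimised at B3LYP-D3(BJ)/def2-SVP in the gas phase. Every other level named below is a single point on those structures.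

For somebody who wants to plan with such a result, the practical questions are plain. How high is the barrier? How does that number differ when the same structures are handed to another level? A word on conventions comes before any energy: what follows is electronic energy at B3LYP-D3(BJ)/def2-SVP in the gas phase wherever nothing else is named, with each barrier counted from the separated molecules.

The shifts come before the barriers themselves, starting with the other levels built on the same functional name. Going from B3LYP-D3(BJ)/def2-SVP to B3LYP/6-31G(d)//B3LYP-D3(BJ)/def2-SVP, in electronic energy in the gas phase, raises the barrier, counted from the separated molecules, by 10.3 kcal/mol (this shift includes the effect of dropping the dispersion correction). With the other basis set, going from B3LYP-D3(BJ)/def2-SVP to B3LYP-D3(BJ)/def2-TZVP//B3LYP-D3(BJ)/def2-SVP, in electronic energy in the gas phase, raises the barrier, counted from the separated molecules, by 3.4 kcal/mol.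

Then the two levels from the other family. Going from B3LYP-D3(BJ)/def2-SVP to ωB97X-D/def2-SVP//B3LYP-D3(BJ)/def2-SVP, in electronic energy in the gas phase, raises the barrier, counted from the separated molecules, by 4.2 kcal/mol. For the last level, going from B3LYP-D3(BJ)/def2-SVP to ωB97M-V/def2-TZVP//B3LYP-D3(BJ)/def2-SVP, in electronic energy in the gas phase, raises the barrier, counted from the separated molecules, by 6.3 kcal/mol.

Now the barriers, in the same order. At the geometry's own level the calculation finds a barrier of 12.1 kcal/mol in electronic energy above the separated molecules at B3LYP-D3(BJ)/def2-SVP in the gas phase. The next single point yields a barrier of 22.4 kcal/mol in electronic energy above the separated molecules at B3LYP/6-31G(d)//B3LYP-D3(BJ)/def2-SVP in the gas phase. Then comes a barrier of 15.5 kcal/mol in electronic energy above the separated molecules at B3LYP-D3(BJ)/def2-TZVP//B3LYP-D3(BJ)/def2-SVP in the gas phase. The fourth entry is a barrier of 16.3 kcal/mol in electronic energy above the separated molecules at ωB97X-D/def2-SVP//B3LYP-D3(BJ)/def2-SVP in the gas phase. The fifth is a barrier of 18.4 kcal/mol in electronic energy above the separated molecules at ωB97M-V/def2-TZVP//B3LYP-D3(BJ)/def2-SVP in the gas phase.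

What does closing the ring return in energy? The starting value is a -42.9 kcal/mol reaction energy in electronic energy between the separate, relaxed molecules of the two sides at B3LYP-D3(BJ)/def2-SVP in the gas phase. Computed on the same structures, the second value is a -32.5 kcal/mol reaction energy in electronic energy between the separate, relaxed molecules of the two sides at B3LYP/6-31G(d)//B3LYP-D3(BJ)/def2-SVP in the gas phase. The third is a -35.6 kcal/mol reaction energy in electronic energy between the separate, relaxed molecules of the two sides at B3LYP-D3(BJ)/def2-TZVP//B3LYP-D3(BJ)/def2-SVP in the gas phase. The fourth is a -50.0 kcal/mol reaction energy in electronic energy between the separate, relaxed molecules of the two sides at ωB97X-D/def2-SVP//B3LYP-D3(BJ)/def2-SVP in the gas phase. The series closes with a -44.7 kcal/mol reaction energy in electronic energy between the separate, relaxed molecules of the two sides at ωB97M-V/def2-TZVP//B3LYP-D3(BJ)/def2-SVP in the gas phase.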